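The groups on the reacting atoms can be read from the drawing: `CC(=O)c1ccc([C:2]2=[CH:6][C:1](=[O:3])[C:9](=[O:7])[N:4]2C)cc1>>CC(=O)c1ccc(/[C:2]([CH:6]=[C:1]=[O:3])=[N:4]\C)cc1.[C-:9]#[O+:7]`. The step drawn here, read from left to right, is a loss of carbon monoxide from a pyrrole-2,3-dione to an imidoylketene. The reactant holds a five-membered ring of N4, C2, C6, C1 and C9, with one nitrogen and four carbons. N4 carries a methyl group and is bonded within the ring to C2 and C9. C2 carries an aryl ring, and that aryl ring bears an acetyl group para to C2; the acetyl group stands away from the ring atoms and keeps its bonds through the step. C6 carries one hydrogen and is joined to C2 by the ring's double bond. C1 and C9 are adjacent carbonyl carbons: C1 bears O3, and C9 bears O7. Both ring bonds of C9 break: N4-C9 breaks and C9-C1 breaks. The ring opens, and C9 leaves with O7 as carbon monoxide, drawn with a triple bond between C9 and O7, a formal negative charge on C9 and a formal positive charge on O7. In the organic product, N4-C2 rises to a double bond, which gives an imine whose nitrogen bears the methyl group and whose carbon bears the aryl ring. C6-C2 drops to a single bond, and C1-C6 rises to a double bond. C1 is now bonded to two atoms, C6 and O3, and forms the ketene unit with them, while C6 bears its hydrogen. On geometries from B3LYP-D3(BJ)/def2-SVP throughout: electronic energies in the gas phase, with barriers from the reactant at its lowest located minimum. The barrier of this step: 45.2 kcal/mol at B3LYP-D3(BJ)/def2-SVP; 43.2 kcal/mol at ωB97M-V/def2-TZVP; the move, -2.0 kcal/mol. Eight of ten of the 84 steps of its class computed alike show a move between -3.9 kcal/mol and -1.6 kcal/mol, with a median of -2.6 kcal/mol: this step lies inside that span. For a next step of this class computed alike: add the class's median to the barrier at B3LYP-D3(BJ)/def2-SVP and allow for 1.3 kcal/mol: so near the sum came to the barrier at ωB97M-V/def2-TZVP in eight of ten or more of these steps. For this step too the sum came within the allowance: 42.6 kcal/mol, 0.6 kcal/mol from its barrier at ωB97M-V/def2-TZVP.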